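You ask: for `CC(C)(C)[C:9]#[CH:2].C[B:1](C)[Cl:8]>>CC(C)(C)/[C:9](=[CH:2]/[B:1](C)C)[Cl:8]`, how high is the barrier, and how much does that number depend on the level of theory?

Start with the bonds. C2-B1 forms, C9-Cl8 forms, and B1-Cl8 breaks. Now read the structures once more. C9 carries the tert-butyl group, C2 is the terminal alkyne carbon with its hydrogen, and B1 holds two methyl groups and Cl8. As drawn, Cl8 ends up on C9 and B1 ends up on C2, and the carbon-carbon triple bond of the alkyne stands as a double bond in the product.

As drawn, from left to right, this step is a haloboration of an alkyne, boron and the halogen adding to one side over four centres.

Now to your question. The saddle point and the minima on both sides were optimised at B3LYP-D3(BJ)/def2-SVP, and every other level you will meet here is a single point on those same structures. That leaves three things open. How high is the saddle point at the geometry's own level? What happens to that figure when the basis set alone is exchanged? And what do other functionals give on these structures?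

Unless something else is named, barriers are counted from the separated molecules and given in electronic energy, in the gas phase, at B3LYP-D3(BJ)/def2-SVP. The step has an 8.8 kcal/mol barrier above the separated molecules, in electronic energy at B3LYP-D3(BJ)/def2-SVP in the gas phase.

Exchange the basis set on those structures, and the step has a 12.8 kcal/mol barrier above the separated molecules, in electronic energy at B3LYP-D3(BJ)/def2-TZVP//B3LYP-D3(BJ)/def2-SVP in the gas phase. A second functional, with the starting basis set, gives a 6.0 kcal/mol barrier above the separated molecules, in electronic energy at PBE0-D3(BJ)/def2-SVP//B3LYP-D3(BJ)/def2-SVP in the gas phase. That same functional with the exchanged basis set gives a 9.4 kcal/mol barrier above the separated molecules, in electronic energy at PBE0-D3(BJ)/def2-TZVP//B3LYP-D3(BJ)/def2-SVP in the gas phase. The remaining level, a third functional, gives a 13.1 kcal/mol barrier above the separated molecules, in electronic energy at ωB97M-V/def2-TZVP//B3LYP-D3(BJ)/def2-SVP in the gas phase.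

Now look at the two ends of the step, in the same order. The starting level has a reaction energy of -15.6 kcal/mol between the separate, relaxed molecules of the two sides, in electronic energy at B3LYP-D3(BJ)/def2-SVP in the gas phase. With the exchanged basis set there is a reaction energy of -11.5 kcal/mol between the separate, relaxed molecules of the two sides, in electronic energy at B3LYP-D3(BJ)/def2-TZVP//B3LYP-D3(BJ)/def2-SVP in the gas phase. The second functional brings a reaction energy of -19.0 kcal/mol between the separate, relaxed molecules of the two sides, in electronic energy at PBE0-D3(BJ)/def2-SVP//B3LYP-D3(BJ)/def2-SVP in the gas phase. Its partner on the exchanged basis set brings a reaction energy of -16.0 kcal/mol between the separate, relaxed molecules of the two sides, in electronic energy at PBE0-D3(BJ)/def2-TZVP//B3LYP-D3(BJ)/def2-SVP in the gas phase. The third functional has a reaction energy of -11.6 kcal/mol between the separate, relaxed molecules of the two sides, in electronic energy at ωB97M-V/def2-TZVP//B3LYP-D3(BJ)/def2-SVP in the gas phase.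

Back to the barrier, then, and let us set each level against the geometry's own, one at a time. The exchange of basis set comes up for inspection here: from B3LYP-D3(BJ)/def2-SVP to B3LYP-D3(BJ)/def2-TZVP//B3LYP-D3(BJ)/def2-SVP the barrier, counted from the separated molecules, rises by 4.0 kcal/mol; both barriers are in electronic energy in the gas phase. Next is the second functional on the starting basis set: from B3LYP-D3(BJ)/def2-SVP to PBE0-D3(BJ)/def2-SVP//B3LYP-D3(BJ)/def2-SVP the barrier, counted from the separated molecules, falls by 2.8 kcal/mol; both barriers are in electronic energy in the gas phase. The same functional on the exchanged basis set stands next in line: from B3LYP-D3(BJ)/def2-SVP to PBE0-D3(BJ)/def2-TZVP//B3LYP-D3(BJ)/def2-SVP the barrier, counted from the separated molecules, moves by 0.6 kcal/mol: the two values count as about the same; both barriers are in electronic energy in the gas phase. The third functional closes the round: from B3LYP-D3(BJ)/def2-SVP to ωB97M-V/def2-TZVP//B3LYP-D3(BJ)/def2-SVP the barrier, counted from the separated molecules, rises by 4.3 kcal/mol; both barriers are in electronic energy in the gas phase.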